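`CC(=O)c1ccc[c:6]([O:9]/[C:5](C)=[N:2]/C)c1`

The benzene ring of the reactant carries two groups. One is an acetyl group, whose ketone carbonyl stands on a ring carbon meta to C6. The other is attached through C6: this ring carbon bears O9, and O9 is bonded to C5. C5 carries a methyl group and a double bond to N2, and N2 carries a methyl group and no hydrogen. This group makes the reactant an aryl imidate. The reaction as drawn is `CC(=O)c1ccc[c:6]([O:9]/[C:5](C)=[N:2]/C)c1>>CC(=O)c1ccc[c:6]([N:2](C)[C:5](C)=[O:9])c1`. The step drawn here, read from left to right, is a Chapman rearrangement. One molecule gives one molecule: reactant and product are isomers, and no hydrogen changes its place. The reacting atoms are C6, O9, C5 and N2. The ring carbon C6 is the atom that changes its partner: C6-O9 breaks and C6-N2 forms. The ring thereby passes from O9 to N2 and stays whole. In the same step, O9-C5 rises to a double bond and C5-N2 drops to a single bond. The methyl groups on C5 and N2 stay on their atoms, and the acetyl group takes part in none of these changes and keeps its place meta to C6. The product `CC(=O)c1ccc[c:6]([N:2](C)[C:5](C)=[O:9])c1` is a tertiary amide: N2 now bears the ring, its methyl group and C5, while C5 bears O9 as a carbonyl oxygen, its methyl group and N2, and O9 is bonded to C5 alone. Gas phase, electronic energies, barriers from the reactant at its lowest located minimum; the geometries come from B3LYP-D3(BJ)/def2-SVP. The barrier of this step: 42.9 kcal/mol at M06-2X/def2-TZVP; 40.0 kcal/mol at ωB97M-V/def2-TZVP; the move, -2.9 kcal/mol. Of its class 117 steps are computed alike: for them that move has a median of -3.1 kcal/mol, and eight of ten lie between -3.9 kcal/mol and -2.7 kcal/mol: this step lies inside that span. A next step of this class computed alike: its barrier at M06-2X/def2-TZVP plus the class's median, give or take 0.8 kcal/mol, is what to expect at ωB97M-V/def2-TZVP: it held in eight of ten or more of these steps. On this step itself 42.9 kcal/mol with the median added gives 39.8 kcal/mol, 0.2 kcal/mol from the 40.0 kcal/mol at ωB97M-V/def2-TZVP: within that allowance; with nothing added the two barriers lie 2.9 kcal/mol apart; this step is itself among the 117 steps counted.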